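`C[SiH:3](C)[C@@H:6]1[CH:9]=[CH:1][CH:4]=[C:2]1Br`

Note to self: read the structures first. The ring has five carbons and two double bonds, and one of the five is saturated. That saturated carbon is C6, which carries one hydrogen and the dimethylsilyl group, attached through Si3; Si3 has two methyl groups and its own hydrogen. On one side of C6 stands C2, a double-bond carbon that bears the bromine. On the other side stands C9, a double-bond carbon that bears one hydrogen. C1 and C4 close the ring with one hydrogen each, so the order around it is C6, C9, C1, C4, C2. The four groups on C6 all differ, which makes it a stereocentre.

The whole reaction as drawn: `C[SiH:3](C)[C@@H:6]1[CH:9]=[CH:1][CH:4]=[C:2]1Br>>C[SiH:3](C)[C@H:9]1[CH:6]=[C:2](Br)[CH:4]=[CH:1]1`.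

Now go through it atom by atom. On the left Si3 is bonded to C6, and on the right it is bonded to C9, the neighbour that has no bromine. So Si3-C9 forms and Si3-C6 breaks: one bond made, one bond lost, and the silicon stays on the same ring. C9 is now the saturated carbon, with its hydrogen and the silyl group, and it is the new stereocentre. The ring bonds answer to that. C9-C1 drops to a single bond and C4-C2 drops to a single bond, while C6-C2 rises to a double bond and C1-C4 rises to a double bond. The bromine stays on C2, and C6 now stands between C2 and the silicon-bearing carbon. Every hydrogen stays on its atom, so the two structures are isomers. How high is the barrier for taking Si3 from C6 to C9?

Energies are electronic, at B3LYP-D3(BJ)/def2-SVP; the barrier is counted from the minimum at the reactant end of the path; each number in a solvent rests on single points at the gas-phase geometries and is set against the gas phase; 0.5 kcal/mol or less counts as about the same. The calculation finds a barrier of 15.1 kcal/mol in the gas phase for this step. In acetonitrile the conductor-like model lowers the barrier by 0.5 kcal/mol and SMD lowers it by 0.6 kcal/mol: the first counts as about the same as in the gas phase. In toluene the conductor-like model lowers the barrier by 0.3 kcal/mol and SMD lowers it by 0.2 kcal/mol: both count as about the same as in the gas phase. Between the two solvents in the conductor-like model the barrier differs by 0.2 kcal/mol, which counts as about the same. Charges are IAO charges. The labelled atoms, as drawn, are Si3, C6, C9, C1, C4 and C2, and the bonds that change at them are Si3-C9, which forms, Si3-C6, which breaks, and C6-C2, C1-C4, C9-C1 and C4-C2, whose orders change. Signs aside, the labelled atoms bear about as much charge at the transition state as at the reactant end of the path. Take 100 steps computed alike whose labelled atoms bear about as much charge, signs aside, at the transition state: acetonitrile in the conductor-like model lowers the barrier in 48 of them, leaves it about the same in 35 and raises it in 17; this step is among the 35 with about the same barrier; in SMD acetonitrile lowers this step's barrier.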